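`[CH3:5][OH:8].N#Cc1ccc(C[CH:1]=[O:3])cc1>>[CH2:5]=[O:8].N#Cc1ccc(C[CH2:1][OH:3])cc1`

`[CH3:5][OH:8].Fc1cccc(C[CH:1]=[O:3])c1>>[CH2:5]=[O:8].Fc1cccc(C[CH2:1][OH:3])c1`

Each of the two reactions drawn here, read from left to right, is an uncatalysed transfer of two hydrogens from an alcohol to a carbonyl group.

The one change between the two structures is the group on the benzene ring. The 4-cyanophenyl member has a cyano group on the ring carbon opposite the side chain; the 3-fluorophenyl member has a fluorine atom on a ring carbon, with one ring carbon between it and the carbon that bears the side chain. Everything else is the same in both. One partner is methanol, with C5 as its carbon and O8 as its oxygen. The other is an aldehyde: C1 is the carbonyl carbon, O3 its oxygen, and one methylene carbon ties C1 to the ring. In both reactions the H5-C5 and O8-H8 bonds break, and the H5-C1 and H8-O3 bonds form. C5-O8 rises to a double bond and C1-O3 drops to a single bond. The changed group stands neither on an atom that gains or loses a bond nor next to one: it lies further off, out on the ring, past the methylene carbon. Methanol ends as formaldehyde. The aldehyde ends as a primary alcohol that keeps its ring and the group on it.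

Which barrier is the lower is said only for gaps over 1.0 kcal/mol; the two barriers have one kind of zero: the separated molecules; the barriers are told in electronic energy, in the gas phase; no structure is optimised anew for either level: the geometries are those of B3LYP-D3(BJ)/def2-SVP.

The 4-cyanophenyl member's barrier stands at 19.7 kcal/mol and the 3-fluorophenyl member's at 21.0 kcal/mol at B3LYP-D3(BJ)/def2-SVP; between the two lies a gap of 1.3 kcal/mol, the 4-cyanophenyl member being the lower.

At B3LYP-D3(BJ)/def2-TZVP, the 4-cyanophenyl member has a barrier of 25.4 kcal/mol and the 3-fluorophenyl member one of 25.9 kcal/mol: 0.5 kcal/mol apart, and so too close to call.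

The barriers move by +5.7 kcal/mol for the 4-cyanophenyl member and by +4.9 kcal/mol for the 3-fluorophenyl member between B3LYP-D3(BJ)/def2-SVP and B3LYP-D3(BJ)/def2-TZVP; the gap, the 3-fluorophenyl member's barrier less the 4-cyanophenyl member's, goes from +1.3 kcal/mol to +0.5 kcal/mol: a move of 0.8 kcal/mol.

Over 250 counted pairs, made of 226 reactions of this class, the median size of a barrier's move is 5.5 kcal/mol, that of a gap's move 0.4 kcal/mol; 0.8 kcal/mol or less holds for eight of ten gaps; of the 136 pairs whose gap is called at B3LYP-D3(BJ)/def2-SVP, the order is kept at B3LYP-D3(BJ)/def2-TZVP by 104, turned round by none and too close to call for 32; the count holds this pair too.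

When a further pair of the class is taken up, the estimate of the gap at B3LYP-D3(BJ)/def2-TZVP is the gap at B3LYP-D3(BJ)/def2-SVP, to within 0.8 kcal/mol in eight cases of ten; a single barrier is another matter: its median move, 5.5 kcal/mol, is at least twice the gap's, 0.4 kcal/mol; how true either level is lies outside these numbers.

Here the gap moves by 0.8 kcal/mol and so lies within the 0.8 kcal/mol that eight of ten keep; the pair's order, called at B3LYP-D3(BJ)/def2-SVP, comes too close to call at B3LYP-D3(BJ)/def2-TZVP.

How often such an estimate holds was counted on some computed cases of the class; for further cases it may hold less often.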